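Question: which bonds must be made and broken, between which labelled atoms, to carry the two molecules of `[CH:7]#[N+:2][S-:9].C/[N:3]=[CH:6]/CC(F)(F)F>>C[N:3]1[CH:7]=[N:2][S:9][C@H:6]1CC(F)(F)F` into the single ring on the product side?

As drawn, from left to right, this step is a 1,3-dipolar cycloaddition of a nitrile sulfide to an imine.

Two bonds form: C7-N3 and S9-C6. The C7-N2 triple bond drops to a double bond, and the N3-C6 double bond drops to a single bond. No pair of atoms bonded on the left is parted on the right.

The left side holds two molecules. The nitrile sulfide is a chain of three heavy atoms: C7, which carries one hydrogen, then N2 with a formal positive charge, then S9 with a formal negative charge. The imine has a methyl group on N3, while C6 carries one hydrogen and a methylene group, and that methylene group bears the trifluoromethyl group.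

The right side is one molecule, a five-membered ring with one sulfur and two nitrogens and no formal charges. N3 is a ring nitrogen with three bonds to carbon: C7, C6 and its methyl group. C6 is a stereocentre, drawn with one defined configuration, and its four different partners are S9, N3, a hydrogen and the methylene group.

All energies are electronic energies in the gas phase; a reaction energy is the difference between the separate, relaxed molecules of the two sides; both levels are run on one set of geometries, from B3LYP-D3(BJ)/def2-SVP.

For this step the calculation gives a reaction energy of -44.8 kcal/mol at B3LYP-D3(BJ)/def2-SVP and of -40.2 kcal/mol at B3LYP-D3(BJ)/def2-TZVP: the reaction energy shifts by +4.6 kcal/mol.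

For this class (69 counted steps), the shift has a median of +5.1 kcal/mol, eight of ten from +3.6 kcal/mol to +6.6 kcal/mol; among those counted, this step lies inside that span.

For a further step of this class, the class's rule gives its reaction energy at B3LYP-D3(BJ)/def2-TZVP as the one at B3LYP-D3(BJ)/def2-SVP plus 5.1 kcal/mol, give or take 1.5 kcal/mol (how far the span above reaches from its median); the margin tells how well the one level can stand in for the other in this class, not how accurate either is.

This step by the rule: -44.8 kcal/mol plus 5.1 kcal/mol comes to -39.7 kcal/mol, where B3LYP-D3(BJ)/def2-TZVP gives -40.2 kcal/mol, 0.5 kcal/mol away, inside the margin.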